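How do I read this step from its structures, and what barrier belongs to it?

Start with the groups at the reacting atoms, as drawn in `CC[N+:7](=[CH2:4])[O-:9].C/[N:8]=[CH:2]/CC(F)F>>CC[N:7]1[CH2:4][N:8](C)[C@H:2](CC(F)F)[O:9]1`. As drawn, from left to right, this step is a 1,3-dipolar cycloaddition of a nitrone to an imine. The nitrone `[CH2:4]=[N+:7]([O-:9])CC` carries an ethyl group on N7, which bears the positive formal charge; N7 is double-bonded to C4, a methylene end, and single-bonded to O9, which bears the negative formal charge. The imine `C/[N:8]=[CH:2]/CC(F)F` carries a methyl group on N8; N8 is double-bonded to C2, which bears one hydrogen and a difluoroethyl group. Two bonds form between the molecules: C4-N8 forms from the methylene end to the imine nitrogen, and O9-C2 forms from the oxygen to the imine carbon. C4-N7 drops to a single bond, and N8-C2 drops to a single bond. The product `CC[N:7]1[CH2:4][N:8](C)[C@H:2](CC(F)F)[O:9]1` holds a new five-membered ring of N7, C4, N8, C2 and O9, both formal charges are gone, and C2 is a stereocentre with the configuration as drawn.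

B3LYP-D3(BJ)/def2-SVP, gas phase, for energies, geometries and harmonic frequencies alike; in this class two molecules meet at the saddle point, and both barriers count from the separated molecules. The energy that vibrations keep at absolute zero, the zero-point energy, differs between starting point and saddle point: that difference is added to the electronic barrier. This step's barrier goes from 9.7 kcal/mol in electronic energy to 11.5 kcal/mol with zero-point energy: by +1.8 kcal/mol. Counted over 64 of the class's steps, the correction has a median of +2.0 kcal/mol; the middle four fifths reach from +1.6 kcal/mol to +2.2 kcal/mol; the step told here lies inside that range. To estimate a further step of this class, add 2.0 kcal/mol to its electronic barrier and expect to be within 0.4 kcal/mol, as for at least four in five counted steps. 9.7 kcal/mol plus 2.0 kcal/mol makes 11.7 kcal/mol; computed: 11.5 kcal/mol; the gap, 0.2 kcal/mol, lies inside the margin. This step's numbers are for its exo transition state.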